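Question: for the step `[H]/[N:7]=[C:3](\C)[N:4]=[C:5]=C.C=[CH:6]N>>C=[C:5](/[N:4]=[C:3](/C)[NH2:7])[C:6](=C)N`, what would someone who sees only the structures say about the barrier and the transition state, and what does the calculation give?

The forecaster pictured a group transfer through a ring of six reacting atoms. It reasoned that C5 of the cumulated unit should take the attack of C6 while H6 crosses the ring to N7. The drawn structures show what must happen. C5-C6 forms, N7-H6 forms, and C6-H6 breaks. Along the chain between N7 and C5, the C3-N7 bond drops to a single bond, the C3-N4 bond rises to a double bond and the C5-N4 bond drops to a single bond. To name the two molecules: partner A is `C=[CH:6]N`, which bears H6 and C6, and partner B is `[H]/[N:7]=[C:3](\C)[N:4]=[C:5]=C`, which bears C3, N4, C5 and N7.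

The forecaster argued that two features should make the step difficult. It reasoned that H6 sits on a vinylic carbon, so that the bond to be broken should be strong and reluctant to give up its hydrogen. It thought that the amino group on C6 would work against a build-up of negative charge on that carbon as H6 leaves. On the other side the forecaster judged that C5 should be a willing partner for the new carbon-carbon bond, and that the chain from N7 to C5 would help to take up the hydrogen. It also expected the step to release energy, since two sigma bonds would replace one and a cumulated double bond would be used up. From this balance the forecaster concluded that the barrier should be demanding yet passable.

On the look of the saddle point the forecaster reasoned that the stiff C6-H6 bond would have to be stretched appreciably before H6 could reach N7. It expected a central transition state, with the carbon-carbon bond still long and the carbon-hydrogen bond clearly lengthened.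

Now the calculation, geometry first. The saddle point shows lengths of 2.00 Å for C5-C6 and 1.44 Å for N7-H6 and 1.27 Å for C6-H6 at the transition state. For reference, the path starts with a C6-H6 distance of 1.10 Å at the reactant end of the path and ends with a C5-C6 distance of 1.51 Å at the product end of the path and an N7-H6 distance of 1.02 Å. The stationary point has a single imaginary frequency of 1076i cm-1. In that mode N7-H6 makes up 50% of the stretching of the three forming and breaking bonds in the imaginary mode, and C6-H6 makes up 46% of the stretching of the three forming and breaking bonds in the imaginary mode, while C5-C6 makes up 4% of the stretching of the three forming and breaking bonds in the imaginary mode.

How far have the bonds changed at that point? A word on the measures used: the bond orders are of Wiberg's kind, in the IAO basis and the charges are IAO charges, at B3LYP-D3(BJ)/def2-SVP. The calculation gives C5-C6 with a bond order of 0.41 at the transition state, N7-H6 with a bond order of 0.33 and C6-H6 with a bond order of 0.54. On the degree of change, the three forming and breaking bonds have made 40% of their change in bond order on average. As for the three bonds among themselves, C5-C6, N7-H6 and C6-H6 are about equally far along at the transition state. On the hydrogen transfer itself, along the path C6-H6 and N7-H6 change together, and the path runs in one stage. The chain of partner B takes part as well: the calculation gives C3-N7 with a bond order of 1.55 at the transition state, C3-N4 with a bond order of 1.30 and C5-N4 with a bond order of 1.50. The migrating hydrogen carries a charge of 0.15 e on H6 at the reactant end of the path and a charge of 0.21 e on H6 at the transition state.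

Which partner offers the filled orbital and which the empty one? The frontier orbitals give the answer: the gap from the HOMO of partner B to the LUMO of partner A at B3LYP-D3(BJ)/def2-SVP, 7.6 eV, is larger than the gap from the HOMO of partner A to the LUMO of partner B at B3LYP-D3(BJ)/def2-SVP, 4.7 eV.

Next comes the height of the barrier. On the convention, barriers are counted from the separated molecules; unless something else is named they are given in electronic energy, in the gas phase, at ωB97M-V/def2-TZVP//B3LYP-D3(BJ)/def2-SVP. The calculation gives a 31.1 kcal/mol barrier in electronic energy above the separated molecules at ωB97M-V/def2-TZVP//B3LYP-D3(BJ)/def2-SVP in the gas phase. The geometry level allows a split into parts: the 17.6 kcal/mol of electronic energy to distort partner A, the 27.1 kcal/mol of electronic energy to distort partner B and the electronic interaction energy of -22.6 kcal/mol between them add up to the barrier of 22.1 kcal/mol in electronic energy above the separated molecules at B3LYP-D3(BJ)/def2-SVP in the gas phase.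

The verdicts go item by item. On the barrier, the blind forecast of 34.0 kcal/mol for the barrier in electronic energy above the separated molecules at ωB97M-V/def2-TZVP//B3LYP-D3(BJ)/def2-SVP in the gas phase came out 2.9 kcal/mol too high. On the new carbon-carbon bond, the blind forecast of 2.05 Å for C5-C6 at the transition state came out 0.05 Å too long, which counts as a hit. On the breaking carbon-hydrogen bond, the forecast of 1.32 Å for C6-H6 came out 0.05 Å too long, which counts as a hit. On the position of the saddle point along the path, the blind forecast that the transition state would be central does not hold: the saddle point is early.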